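We begin with the bonds that change, and we put the whole step on the board: `[Rh+:6]<-1<-2<-3<-4(<-[c]5(C)[c-]1([c]4(C)[c]3([c]52C)C)C)([N:4](OC)C(=O)c1[cH:3]c(C2CC2)on1)[O:1]C(C)=[O:5]>>[Rh+:6]<-1<-2<-3<-45([c:3]6c(noc6C6CC6)C(=O)[N:4]5OC)(<-[O:1]=C([OH:5])C)<-[c]5(C)[c]1(C)[c]4([c-]3(C)[c]52C)C`. As drawn, Rh6-C3 and H3-O5 form, and C3-H3 breaks. The change drawn is a metalation of an aromatic carbon by rhodium, with the proton passed to a bound carboxylate. Arrows mark ligand atoms that lend electrons to the metal, and neighbouring carbons with arrows are held side-on as one unit. OrbMol v2 (a neural network potential) produced both geometries and energies.

Now we read what sits on the metal. The ligands on Rh6 at the start include pentamethylcyclopentadienyl and acetate. The acetate holds on through O1, and O5 stands free at the other end of that group, facing H3. N4 is on the metal as well; it carries a methoxy group and an acyl carbon, and that acyl carbon leads to an isoxazole ring. C3 is the ring carbon bearing H3, with the acyl-bearing carbon on one side and the cyclopropyl-bearing carbon on the other. At the start C3 is within reach of Rh6, a contact that is not drawn. The charges drawn on the metal and on its ring cancel, and the complex is neutral. At the end, Rh6 closes a five-membered ring through C3, the neighbouring ring carbon, the acyl carbon and N4, while acetic acid stays on the metal through O1 and carries the former H3 on O5.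

The drawing leaves the shape open, and we ask about it in turn. How far has the metal come toward C3? At the saddle point Rh6-C3 comes to 2.18 Å; it is 2.51 Å at the start and 2.04 Å at the end. Where is the hydrogen on its way across? C3-H3 moves from 1.08 Å at the start to 1.36 Å in the transition state. At the transition state H3-O5 is 1.26 Å, at the end 0.99 Å. The angle C3-H3-O5 is 174° at the saddle point. What do the two other donors on the metal do meanwhile? Rh6-N4 is 2.04 Å at the start, 2.05 Å at the transition state and 2.05 Å at the end. Rh6-O1 is 2.08 Å at the start, 2.12 Å at the transition state and 2.20 Å at the end. What angles does C3 make at the metal? The angle N4-Rh6-C3 runs from 76° in the transition structure to 77° at the end. At the transition state the angle O1-Rh6-C3 comes to 97°.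

What does the passage cost? OrbMol v2 was fitted to ωB97M-V/def2-TZVPD; a small network taught at this level on similar steps corrected its electronic energies. Zero-point energy is missing from the electronic energies, and a hydrogen moves in this step. Gas-phase electronic energy is meant, counted from the first minimum. We write down a 12.9 kcal/mol barrier for the climb. One starting conformer stands behind the barrier. Opening the carboxylate chelate comes before this step and is not in the barrier. The step ends 4.0 kcal/mol above its start. Beside it we write an activation barrier of 8.9 kcal/mol for the way back.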